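The bonds to make and to break, by atom label, start from the drawing: `C/[N:3]=[N+:2](\C)[N-:1]c1ccc(F)cc1.Cl[C:4]#[CH:6]>>C[N:3]1[N:2](C)[N:1](c2ccc(F)cc2)[C:4](Cl)=[CH:6]1`. As drawn, from left to right, this step is a 1,3-dipolar cycloaddition of an azimine to an alkyne.

Two bonds have to be made, N3-C6 and N1-C4. Neither molecule loses an atom, and no bond is cut outright. N3-N2 drops to a single bond. C6-C4, the triple bond of the alkyne, becomes a double bond.

The azimine `C/[N:3]=[N+:2](\C)[N-:1]c1ccc(F)cc1` is an open chain of three nitrogens, with N2 in the middle and N3 and N1 at the ends. N3 carries a methyl group and its double bond to N2. N2 carries another methyl group and the formal positive charge. N1 carries the formal negative charge and a phenyl ring with a fluorine para to N1. The alkyne `[CH:6]#[C:4]Cl` is chloroacetylene: C4 bears the chlorine and C6 bears a hydrogen. The two ends of the nitrogen chain differ and the two ends of the alkyne differ, so the drawing has to say which goes to which. The aryl-bearing N1 is joined to the chlorine-bearing C4, and the methyl-bearing N3 is joined to the hydrogen-bearing C6.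

What is new in `C[N:3]1[CH:6]=[C:4](Cl)[N:1](c2ccc(F)cc2)[N:2]1C` is a five-membered ring of N3, N2, N1, C4 and C6, with no formal charges left; the methyl groups, the aryl ring, the chlorine and the hydrogen each stay on the atom that carried them.

Gas phase, electronic energies, barriers from the separated molecules; the geometries come from B3LYP-D3(BJ)/def2-SVP. At B3LYP/def2-SVP this step's barrier is 21.0 kcal/mol, at B3LYP-D3(BJ)/def2-SVP 11.9 kcal/mol: a move by -9.1 kcal/mol. Its class, 279 steps computed alike, has a median of -8.8 kcal/mol for that change, with eight of ten from -10.2 kcal/mol to -7.5 kcal/mol: this step lies inside that span. Add the class's median to a barrier at B3LYP/def2-SVP: in eight of ten or more of these steps the sum lay within 1.4 kcal/mol of the barrier at B3LYP-D3(BJ)/def2-SVP; on a next step of the class allow for as much. For this step too the sum came within the allowance: 12.2 kcal/mol, 0.3 kcal/mol from its barrier at B3LYP-D3(BJ)/def2-SVP; without the median added the miss is 9.1 kcal/mol; this step is one of the 279 steps counted.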